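How much does the barrier of this beta-lactone step depend on the kind of calculation, and what do I allow for on a next step like it?

Begin with the groups on the reacting atoms, as they stand in the drawing: `C/C(CC#N)=[C:8]1\[CH2:7][C:1](=O)[O:5]1>>CC(CC#N)=[C:8]=[O:5].O=[C:1]=[CH2:7]`. The step drawn here, read from left to right, is a [2+2] cycloreversion of a 4-alkylidene beta-lactone to two ketenes.

Take the reactant, `C/C(CC#N)=[C:8]1\[CH2:7][C:1](=O)[O:5]1`, on its own. The lactone ring has four atoms. Going round it, we meet C8, C7, C1 and O5, and then return to C8. C1 is the carbonyl carbon: it bears an oxygen outside the ring and is bonded to O5 and C7. C7 is a methylene group between C1 and C8, with two hydrogens. C8 bears no hydrogen: it is bonded to O5 and C7 in the ring, and a double bond outside the ring joins it to an alkene carbon. That alkene carbon bears a methyl group and a cyanomethyl group, which is a methylene group carrying the cyano group. Neither of these two groups stands directly on a ring atom.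

Now the bonds. Two bonds break, C7-C8 and C1-O5, and they lie on opposite sides of the ring, with no atom in common. C7-C1 rises to a double bond, and O5-C8 rises to a double bond. One product is `CC(=[C:8]=[O:5])CC#N`, in which C8 bears O5 by a new double bond and stays doubly bonded to the carbon with the methyl and cyanomethyl groups. The other is `[CH2:7]=[C:1]=O`, in which C1 bears its carbonyl oxygen and a new double bond to C7, the methylene end.

Electronic energies in the gas phase, barriers from the reactant at its lowest located minimum; both levels on geometries from B3LYP-D3(BJ)/def2-SVP. The barrier of this step: 49.8 kcal/mol at M06-2X/def2-TZVP; 50.4 kcal/mol at ωB97M-V/def2-TZVP; the move, +0.6 kcal/mol. Of its class 55 steps are computed alike: for them that move has a median of +0.5 kcal/mol, and eight of ten lie between +0.1 kcal/mol and +1.0 kcal/mol: this step lies inside that span. Between M06-2X/def2-TZVP and ωB97M-V/def2-TZVP the class's median move is small, +0.5 kcal/mol: on a next step of this class computed alike it is the allowance that counts: 0.5 kcal/mol around the barrier at M06-2X/def2-TZVP with the median added, as in eight of ten or more of these steps. For this step too the sum came within the allowance: 50.3 kcal/mol, 0.1 kcal/mol from its barrier at ωB97M-V/def2-TZVP; with nothing added the two barriers lie 0.6 kcal/mol apart; this step is one of the 55 steps counted.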